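What is the barrier of the step `C1CCC(C[S@@H+:9][SiH2-:6])C1>>C1CCC(C[S:9][SiH3:6])C1`, and how does the number quoted for it depend on the level of theory and the medium?

Si6-H9 has to form and S9-H9 has to break, one bond made and one bond lost. H9 starts on S9, which also carries Si6 and the methylene carbon and bears the positive formal charge. Si6 bears the negative formal charge and has two further hydrogens. Once H9 has moved across, silicon holds three hydrogens, sulfur has two neighbours, and both formal charges are gone. H9 passes between two atoms that stay bonded to each other in both structures. The ring of five carbons and its methylene arm stand outside the change as drawn. The step drawn here, read from left to right, is a shift of a hydrogen from sulfur to silicon in the Lewis adduct of a silylene with a single thiol molecule, the second half of the insertion into the S-H bond, computed in the gas phase.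

How high does the saddle point lie above the reactant? Does the quoted value move when the same geometries are evaluated at other levels, and by how much? What becomes of it when a continuum takes the place of the gas phase?

A barrier needs a convention before it can be quoted. Here the level is ωB97M-V/def2-TZVP//B3LYP-D3(BJ)/def2-SVP in the gas phase, energies are told in electronic energy and a barrier is measured from the reactant at its lowest located minimum, save where something else is named. For this hydrogen shift the calculation arrives at a barrier that comes to 19.8 kcal/mol in electronic energy above the reactant at its lowest located minimum at ωB97M-V/def2-TZVP//B3LYP-D3(BJ)/def2-SVP in the gas phase.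

Now the same geometries at other levels. The barrier in electronic energy above the reactant at its lowest located minimum in the gas phase, always with the saddle point and the minima on both sides as optimised at B3LYP-D3(BJ)/def2-SVP, comes to 16.4 kcal/mol at B3LYP-D3(BJ)/def2-SVP, 17.5 kcal/mol at B3LYP-D3(BJ)/def2-TZVP, 16.7 kcal/mol at PBE0-D3(BJ)/def2-TZVP, 18.3 kcal/mol at ωB97X-D/6-311+G(d,p) and 19.8 kcal/mol at ωB97M-V/def2-TZVP. Each of these values can be set against the one from the level of the geometry. For the first comparison, from B3LYP-D3(BJ)/def2-SVP to B3LYP-D3(BJ)/def2-TZVP//B3LYP-D3(BJ)/def2-SVP the barrier, counted from the reactant at its lowest located minimum, rises by 1.1 kcal/mol; both barriers are in electronic energy in the gas phase. For the second, from B3LYP-D3(BJ)/def2-SVP to PBE0-D3(BJ)/def2-TZVP//B3LYP-D3(BJ)/def2-SVP the barrier, counted from the reactant at its lowest located minimum, moves by 0.3 kcal/mol: the two values count as about the same; both barriers are in electronic energy in the gas phase. For the third, from B3LYP-D3(BJ)/def2-SVP to ωB97X-D/6-311+G(d,p)//B3LYP-D3(BJ)/def2-SVP the barrier, counted from the reactant at its lowest located minimum, rises by 1.9 kcal/mol; both barriers are in electronic energy in the gas phase.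

The medium comes last, with two continuum models for each of two solvents. For acetonitrile, at B3LYP-D3(BJ)/def2-SVP, in electronic energy, a conductor-like polarizable continuum model of acetonitrile in place of the gas phase raises the barrier, counted from the reactant at its lowest located minimum, by 4.4 kcal/mol. Beside that, at B3LYP-D3(BJ)/def2-SVP, in electronic energy, the SMD (solvation model based on density) continuum model of acetonitrile in place of the gas phase raises the barrier, counted from the reactant at its lowest located minimum, by 4.1 kcal/mol. For toluene, at B3LYP-D3(BJ)/def2-SVP, in electronic energy, a conductor-like polarizable continuum model of toluene in place of the gas phase raises the barrier, counted from the reactant at its lowest located minimum, by 2.3 kcal/mol. Beside that, at B3LYP-D3(BJ)/def2-SVP, in electronic energy, the SMD (solvation model based on density) continuum model of toluene in place of the gas phase raises the barrier, counted from the reactant at its lowest located minimum, by 1.7 kcal/mol.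

Where does the step lead? Its end point is `[SiH3]SCC1CCCC1`, a structure with no formal charges. The step shows a reaction energy of -43.4 kcal/mol in electronic energy between the minima at the two ends of the path at B3LYP-D3(BJ)/def2-SVP in the gas phase. The step shows a reaction energy of -45.0 kcal/mol in electronic energy between the minima at the two ends of the path at ωB97M-V/def2-TZVP//B3LYP-D3(BJ)/def2-SVP in the gas phase.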